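Which bonds change in `CS[C:5]([CH2:8][CH2:9][CH:1]=[CH2:2])=[CH2:3]>>CS[C:5](=[CH2:8])[CH2:3][CH2:2][CH:1]=[CH2:9]`, and how high is the barrier of this step?

C2-C3 is the bond that has to be made, and C9-C8 is the bond that has to be broken. One bond forms and one breaks, and everything else in the step answers to those two.

To see how, read the reactant along its carbon chain. C3 is a methylene end, joined by a double bond to C5. C5 carries the methylthio group and is also tied to C8. C8 is a methylene group bonded to C9, itself a methylene group, and C9 is bonded to C1. C1 holds a double bond to the second methylene end, C2. So six carbons run in an open chain in the order C3, C5, C8, C9, C1, C2, with a double bond at each end and a single bond between C8 and C9 in the centre.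

Now join the two ends of that chain and cut its centre. C2-C3 forms, so C2 and C3 each take on a new carbon partner, and each gives up a share of its old double bond: C2-C1 drops to a single bond, and C5-C3 drops to a single bond. C9-C8 breaks, so C9 and C8 each lose a partner and make up for it next door: C1-C9 rises to a double bond, and C8-C5 rises to a double bond. The methylthio group stays on C5 throughout.

Look at what comes out. C8 is now the methylene end on C5, C9 is the methylene end on C1, and C3 and C2 are the two methylene groups between them. Strip off the labels and both sides read `C=CCCC(=C)SC`: the product is the same compound as the reactant, with the carbons trading places.

The calculation finds a chair: at the transition state the reacting atoms form a ring of six atoms.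

How high is that saddle point?

No structure was relaxed in a solvent: each number there rests on single points at the gas-phase geometries and is set against the gas phase; energies are electronic, at B3LYP-D3(BJ)/def2-SVP, the barrier counted from the minimum at the reactant end of the path; 0.5 kcal/mol or less counts as about the same.

The chair transition state of this step has a barrier of 30.4 kcal/mol in the gas phase.

In acetonitrile the conductor-like model raises the barrier by 0.3 kcal/mol and SMD lowers it by 0.9 kcal/mol: the first counts as about the same as in the gas phase.

In toluene the conductor-like model raises the barrier by 0.1 kcal/mol and SMD lowers it by 1.0 kcal/mol: the first counts as about the same as in the gas phase.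

Between the two solvents in the conductor-like model the barrier differs by 0.2 kcal/mol, which counts as about the same.

By charge is meant the IAO charge.

The labelled atoms are the six carbons C1, C2, C3, C5, C8 and C9 of the chain as drawn: C2-C3 forms, C9-C8 breaks, C2-C1 drops to a single bond, C5-C3 drops to a single bond, C1-C9 rises to a double bond and C8-C5 rises to a double bond.

The labelled atoms bear about as much charge, whatever its sign, at the transition state as at the reactant end of the path.

Of every 100 steps computed alike whose labelled atoms bear about as much charge, signs aside, at the transition state, acetonitrile in the conductor-like model lowers the barrier in 48, leaves it about the same in 35 and raises it in 17: this step is one of the 35 with about the same barrier; in SMD acetonitrile lowers this step's barrier.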